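`FC(F)(F)[C:9]#[N+:6][S-:8].C/[CH:2]=[N:5]/c1ccc([N+](=O)[O-])cc1`

Two bonds have to be made here, C9-C2 and S8-N5, and no bond has to break: `FC(F)(F)[C:9]#[N+:6][S-:8].C/[CH:2]=[N:5]/c1ccc([N+](=O)[O-])cc1>>C[C@H:2]1[C:9](C(F)(F)F)=[N:6][S:8][N:5]1c1ccc([N+](=O)[O-])cc1`. The step drawn here, read from left to right, is a 1,3-dipolar cycloaddition of a nitrile sulfide to an imine. This way round is one of two ways in which these two partners could add; calculation alone does not settle which way such partners take in an experiment.

Left side, atom by atom. In `FC(F)(F)[C:9]#[N+:6][S-:8]` the trifluoromethyl group sits on C9, C9 is joined to N6, and N6 is joined to S8; N6 carries the formal plus charge and S8 the formal minus charge. In `C/[CH:2]=[N:5]/c1ccc([N+](=O)[O-])cc1` C2 bears a methyl group and a hydrogen, and N5 bears a phenyl ring with a nitro group para to N5. C2 and N5 are joined by a double bond as drawn.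

Now the right side, which holds a five-membered ring. The ring runs C2, C9, N6, S8, N5 and back to C2. C9-N6 is drawn triple on the left and double on the right. C2-N5 drops to a single bond. Counting neighbours helps: S8 starts with one, N6, and ends with two, N6 and N5. C9 starts with two, N6 and the carbon of the trifluoromethyl group, and ends with three, with C2 as the new one. N5 ends with three: C2, S8 and the ring carbon of the phenyl group. C2 ends with four different neighbours: the methyl group, a hydrogen, C9 and N5. The formal charges on N6 and S8 are gone in the drawing of the right side, and the nitro group and the trifluoromethyl group are drawn alike on both sides.

One convention for these notes: unless the sentence names something else, read every energy as electronic energy at B3LYP-D3(BJ)/def2-SVP in the gas phase and every barrier as measured from the complex of the two partners. Also, by bond order is meant the Wiberg bond order in the IAO basis, by charge the IAO charge.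

Take C9-C2 and S8-N5 as the two distances to watch along the path: at 24% of the stretch of the path in which the bonds change, the electronic energy at B3LYP-D3(BJ)/def2-SVP in the gas phase is 12.3 kcal/mol above the complex of the two partners, with C9-C2 at 2.23 Å (bond order 0.21), S8-N5 at 2.84 Å (0.13).

Where does the transition state lie? The transition state comes at 34% of the stretch of the path in which the bonds change.

How high is the barrier to reach it? The calculation gives a barrier of 13.5 kcal/mol at B3LYP-D3(BJ)/def2-SVP in the gas phase, in electronic energy, above the complex of the two partners, and beside it stands a barrier of 17.5 kcal/mol at ωB97M-V/def2-TZVP//B3LYP-D3(BJ)/def2-SVP in the gas phase, in electronic energy, above the complex of the two partners.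

How far have the bond changes come at the transition state? Judged by how far the bond changes have come at the transition state, 32% on average (under 40% early, over 60% late), the transition state is early; the per cent of the stretch says where it lies on the way, which is another measure. The path runs in one stage.

Back to C9-C2 and S8-N5 for the next look: at 99% of the stretch of the path in which the bonds change, the electronic energy at B3LYP-D3(BJ)/def2-SVP in the gas phase is 18.3 kcal/mol below the complex of the two partners, with C9-C2 at 1.53 Å (bond order 0.96), S8-N5 at 1.99 Å (0.82). The path goes on beyond the point at 99% of that stretch: the energy there is still 10.3 kcal/mol above the minimum at the product end of the path. The step has a -28.6 kcal/mol reaction energy at B3LYP-D3(BJ)/def2-SVP in the gas phase, in electronic energy, between the minima at the two ends of the path. With the geometries unchanged, a better level, ωB97M-V/def2-TZVP, gives this step a reaction energy of -39.4 kcal/mol.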